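Let us read the board before we say anything about energy: `C/[N+:9]([O-:4])=[CH:3]/c1ccc(F)cc1.C/[CH:2]=[CH:5]\C=O>>C[N:9]1[O:4][C@H:5](C=O)[C@H:2](C)[C@H:3]1c1ccc(F)cc1`. On the left, N9 carries a methyl group and O4, with a formal plus charge on N9 and a formal minus charge on O4. C3, the other end of that unit, carries the fluorophenyl ring and one hydrogen. In the other reactant, the double bond C2-C5 has a methyl group on C2 and the formyl group on C5, and the two groups sit cis as drawn.

The step drawn here, read from left to right, is a 1,3-dipolar cycloaddition of a nitrone to an alkene. C3-C2 forms and O4-C5 forms, so a ring of five atoms closes through N9, O4, C5, C2 and C3. C3-N9 drops to a single bond. C2-C5 drops to a single bond as well.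

How high should this climb be? The forecaster reasoned that the formyl group should activate the alkene. The forecaster expected the methyl group on C2 and the cis double bond to push the barrier up. It reasoned that the endo arrangement would add to that. And how far down should the step go? The forecaster thought that replacing two pi bonds by two sigma bonds would make the step strongly downhill. The forecaster reasoned that the step would release less than for a simple alkene because conjugation of the alkene with the aldehyde and of the nitrone with the aryl ring would be lost.

Now we need a convention for the energies: unless the sentence names something else, read every energy as electronic energy at ωB97M-V/def2-TZVP on geometries from B3LYP-D3(BJ)/def2-SVP in the gas phase and every barrier as measured from the separated molecules. The calculation gives a 13.8 kcal/mol barrier at ωB97M-V/def2-TZVP//B3LYP-D3(BJ)/def2-SVP in the gas phase, in electronic energy, above the separated molecules. The blind forecast of 18.0 kcal/mol for the barrier in electronic energy above the separated molecules at ωB97M-V/def2-TZVP//B3LYP-D3(BJ)/def2-SVP in the gas phase was 4.2 kcal/mol too high.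

Where do we put the zero? The other starting point gives a 23.1 kcal/mol barrier at ωB97M-V/def2-TZVP//B3LYP-D3(BJ)/def2-SVP in the gas phase, in electronic energy, above the complex of the two partners. Now the distance between the two zeros. Counted from the complex of the two partners the barrier in electronic energy at B3LYP-D3(BJ)/def2-SVP in the gas phase is 11.9 kcal/mol higher than counted from the separated molecules. One caution: in a basis of this size each partner borrows the other's basis functions once the two are close, which lowers the complex and the transition state by a few kcal/mol against the separated molecules (basis-set superposition).

Next we keep the structures fixed and change the method. Keeping the structures of the saddle point and of the minima on both sides as B3LYP-D3(BJ)/def2-SVP gave them, the barrier in electronic energy above the separated molecules in the gas phase is 9.1 kcal/mol at B3LYP-D3(BJ)/def2-SVP, 18.8 kcal/mol at B3LYP/6-31G(d), 15.0 kcal/mol at B3LYP-D3(BJ)/def2-TZVP and 13.8 kcal/mol at ωB97M-V/def2-TZVP. Read as a shift, with B3LYP-D3(BJ)/def2-SVP as the reference, B3LYP/6-31G(d)//B3LYP-D3(BJ)/def2-SVP gives a barrier, counted from the separated molecules, that is 9.7 kcal/mol higher, in electronic energy in the gas phase. In the same way, with B3LYP-D3(BJ)/def2-SVP as the reference, B3LYP-D3(BJ)/def2-TZVP//B3LYP-D3(BJ)/def2-SVP gives a barrier, counted from the separated molecules, that is 5.9 kcal/mol higher, in electronic energy in the gas phase.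

Last come the continuum media on the board. Going from the gas phase to a conductor-like polarizable continuum model of acetonitrile at B3LYP-D3(BJ)/def2-SVP, in electronic energy, raises the barrier, counted from the separated molecules, by 3.0 kcal/mol. Likewise, going from the gas phase to the SMD (solvation model based on density) continuum model of acetonitrile at B3LYP-D3(BJ)/def2-SVP, in electronic energy, raises the barrier, counted from the separated molecules, by 2.9 kcal/mol. For the other solvent, going from the gas phase to a conductor-like polarizable continuum model of toluene at B3LYP-D3(BJ)/def2-SVP, in electronic energy, raises the barrier, counted from the separated molecules, by 1.6 kcal/mol. Finally, going from the gas phase to the SMD (solvation model based on density) continuum model of toluene at B3LYP-D3(BJ)/def2-SVP, in electronic energy, raises the barrier, counted from the separated molecules, by 2.4 kcal/mol.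

That leaves the place where the step leads. The path ends with a -14.7 kcal/mol reaction energy at ωB97M-V/def2-TZVP//B3LYP-D3(BJ)/def2-SVP in the gas phase, in electronic energy, between the minima at the two ends of the path. We also find a -4.0 kcal/mol reaction energy at B3LYP-D3(BJ)/def2-SVP in the gas phase, in electronic energy, between the minima at the two ends of the path. The two sides show a -29.4 kcal/mol reaction energy at ωB97M-V/def2-TZVP//B3LYP-D3(BJ)/def2-SVP in the gas phase, in electronic energy, between the separate, relaxed molecules of the two sides. The blind forecast of -26.0 kcal/mol for the reaction energy in electronic energy between the separate, relaxed molecules of the two sides at ωB97M-V/def2-TZVP//B3LYP-D3(BJ)/def2-SVP in the gas phase was 3.4 kcal/mol too high.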